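`COC/[CH:1]=[CH:6]/[CH2:7][B:3](OC)OC`

The bonds to be made and broken can be read from the drawing: B3-C1 has to form and B3-C7 has to break in `COC/[CH:1]=[CH:6]/[CH2:7][B:3](OC)OC>>COC[C@H:1]([CH:6]=[CH2:7])[B:3](OC)OC`. As drawn, from left to right, this step is a 1,3-borotropic shift of an allylboron compound.

The reactant is an open chain with no ring and no formal charge. At one end of the allyl unit stands C7, a methylene carbon bonded to C6 and to the boron atom B3. C6 bears one hydrogen and is joined by a double bond to C1, and that double bond is drawn with E geometry. C1 bears one hydrogen and a methoxymethyl group. Boron has three bonds in the reactant: one to C7 and one to each of its two methoxy oxygens.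

B3-C1 forms at the carbon that carries the methoxymethyl group, and B3-C7 breaks at the methylene end of the allyl unit. In the same step, C7-C6 rises to a double bond and C6-C1 drops to a single bond. Each of the three carbons keeps the hydrogens it has as drawn. The two methoxy groups on boron and the methoxymethyl group stay in place, and none of their bonds is on the list of changes.

What is new in the product is a stereocentre at C1, which bears hydrogen, the methoxymethyl group, boron and a vinyl group made up of C6 and C7, with C7 as its terminal methylene.

Counted from the reactant at its lowest located minimum: electronic energies, gas phase, geometries from B3LYP-D3(BJ)/def2-SVP throughout. 43.2 kcal/mol at B3LYP/def2-SVP, 41.5 kcal/mol at B3LYP-D3(BJ)/def2-SVP: this step's barrier moves by -1.7 kcal/mol between the two. In its class, 87 steps computed alike, the same change comes to -2.5 kcal/mol in the median and to between -3.1 kcal/mol and -1.6 kcal/mol in eight of ten: this step lies inside that span. In eight of ten or more of these steps the class's median, added to the barrier at B3LYP/def2-SVP, gave the barrier at B3LYP-D3(BJ)/def2-SVP to within 0.9 kcal/mol: on a next step of the class computed alike allow for that much. For this step too the sum came within the allowance: 40.7 kcal/mol, 0.8 kcal/mol from its barrier at B3LYP-D3(BJ)/def2-SVP; taken as it is, the barrier at B3LYP/def2-SVP misses that at B3LYP-D3(BJ)/def2-SVP by 1.7 kcal/mol; this step is itself among the 87 steps counted.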